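Begin with what the forecaster saw: the structures, the bonds that change, the level, the medium and the question asked, and none of the calculation's numbers. You have the same view here: `[C:6](/c1ccc(cc1)F)(C)=[NH+:4]\c1c(F)cn([C@H]2O[C@](OC2)(C)CO)c(n1)=O.[c:7]1([nH:9][cH:5][cH:8][cH:1]1)C.[O-]P(Oc1ccccc1)(=O)Oc1ccccc1>>n1c([NH:4][C@@:6](c2ccc(F)cc2)([C@@H:1]2[CH:8]=[CH:5][NH+:9]=[C:7]2C)C)c(cn(c1=O)[C@H]1O[C@](OC1)(C)CO)F.c1ccc(OP(=O)(Oc2ccccc2)[O-])cc1`. The step is an addition of an indole or pyrrole to an iminium ion, with a phosphate beside both.

What can you read off the drawing? The substrate has a positive charge on N4, and N4 is double-bonded to C6, which carries a methyl group and a fluorophenyl ring. In the pyrrole ring, C1 is the ring carbon beside C7, and C7 bears the methyl group. C6-C1 forms. In the drawn product, C6-N4 and C1-C7 each drop to a single bond, while C7-N9 and C5-C8 each rise to a double bond. The diphenyl phosphate appears unchanged on both sides.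

How high should the barrier be? The forecaster reasoned that the groups on C6 and the methyl group on C7 would hinder the approach and raise it. It argued that attack through C1 would give a less delocalised cation than attack at the alpha carbon. The forecaster expected a high-energy ion pair as the product, with no deprotonation in this step. It reasoned that the fluoropyrimidinone on N4 would make the iminium strongly electrophilic and would lower the barrier. The forecaster thought the phosphate would bind the N4 proton tightly, and that this would stabilise the reactant ion pair and quench its charge. It expected charge to have to shift away from the phosphate contact as the bond forms. The forecaster judged these effects together and named one figure for the barrier. With an uphill, hindered step, the new bond should be fairly advanced at the transition state, and the forecaster named a length for it too.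

So what comes out? The coordinates and energies are those of the neural network potential OrbMol v2. One convention for the energies: gas-phase electronic energy is meant, counted from the minimum at the start of the path, unless said otherwise; at the start of the path the molecules lie together as one complex.

The step has a barrier of 13.1 kcal/mol. The blind forecast of 17.0 kcal/mol for the barrier lay 3.9 kcal/mol too high. The energy balance of the step is a reaction energy of 2.4 kcal/mol, between the two end minima, where the products stay together as an ion pair. The path began from one starting conformer.

Now the bonds. Wiberg bond orders were taken from GFN2-xTB. Take the two bonds drawn as dropping to single bonds: the saddle point shows C6-N4 with a bond order of 1.31 at the saddle and C1-C7 with a bond order of 1.26. Beside them stand C7-N9 with a bond order of 1.39 and C5-C8 with a bond order of 1.65. The new bond appears as C6-C1 with a bond order of 0.30.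

And how long is that bond? The computation yields C6-C1 measuring 1.59 Å in the path's last minimum. The saddle point has C6-C1 of length 2.22 Å at the transition state. The forecast of 2.10 Å for C6-C1 lay 0.12 Å too short. The potential was built to copy ωB97M-V with def2-TZVPD. The energy of the saddle point was raised by four tenths of a kcal/mol, to match DFT on similar steps.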